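`C[C@@:8]1(c2c(F)c(F)c(F)c(F)c2F)[CH:9]=[CH:1][O:3]1>>C/[C:8](c1c(F)c(F)c(F)c(F)c1F)=[CH:9]/[CH:1]=[O:3]`

`C[C@:8]1(c2cccc(C#N)c2)[CH:9]=[CH:1][O:3]1>>C/[C:8](c1cccc(C#N)c1)=[CH:9]/[CH:1]=[O:3]`

One class holds both reactions shown: taken from left to right as drawn, either one is a four-electron ring opening of a 2H-oxete.

Both reactions have the same kind of left-hand side: a four-membered ring of one oxygen and three carbons, with one double bond in the ring. In it O3 is bonded to C1 and C8, C1 to C9 by the double bond, and C9 to C8; C8 is a saturated ring carbon bearing a methyl group and an aryl group. The right-hand side of each is an open chain running C8, C9, C1, O3, with an aldehyde group at the O3 end. In both reactions the O3-C8 bond breaks, and the right-hand side has no bond between these two atoms. O3-C1 rises to a double bond, the carbonyl of the aldehyde. C9-C8 rises to a double bond. C1-C9 drops to a single bond.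

The pentafluorophenyl member and the 3-cyanophenyl member differ in one group, the aryl group on C8. On the left-hand side this group is bonded to C8, the ring carbon that also holds O3; on the right-hand side it is bonded to C8 at one end of the new carbon-carbon double bond. On each side, then, the group stands directly on an atom whose bonds change. In the pentafluorophenyl member fluorine stands on each of the five ring carbons not bonded to C8. In the 3-cyanophenyl member the ring has one cyano group, on a carbon separated by one ring carbon from the carbon bonded to C8, and its other ring positions bear hydrogen.

One definition serves both members: right-hand side less left-hand side, taken between the reactant and the product, each at its lowest located minimum; lower means more negative or less positive, and a lower member is named only where the two differ by more than 1.0 kcal/mol; the reaction energies compared are electronic ones, from the single level B3LYP-D3(BJ)/def2-SVP; the same structures, those optimised in the gas phase, are used in both media.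

Taken in the gas phase, the reaction energy is -29.2 kcal/mol in the pentafluorophenyl member's case and -27.5 kcal/mol in the 3-cyanophenyl member's: the pentafluorophenyl member is lower in reaction energy by 1.7 kcal/mol.

The pentafluorophenyl member has a reaction energy of -31.0 kcal/mol in a conductor-like polarizable continuum model of acetonitrile, the 3-cyanophenyl member one of -30.0 kcal/mol; neither is named as the lower, since 1.0 kcal/mol is too close to call.

Run the 3-cyanophenyl member's reaction forwards and the pentafluorophenyl member's backwards, on paper: the energy of that exchange is the 3-cyanophenyl member's reaction energy less the pentafluorophenyl member's.

On going from the gas phase to the conductor-like model of acetonitrile the reaction energy of the pentafluorophenyl member shifts by -1.8 kcal/mol, the one of the 3-cyanophenyl member by -2.5 kcal/mol; with its sign, the difference is +1.7 kcal/mol before and +1.0 kcal/mol after the change, 0.7 kcal/mol apart.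

The count for this class covers 368 pairs built from 264 reactions: this change of medium shifts a reaction energy by 1.0 kcal/mol and the difference within a pair by 0.6 kcal/mol, median sizes; in eight pairs out of ten the difference changes by at most 1.1 kcal/mol; ranking is possible in the gas phase for 303 pairs: in the conductor-like model of acetonitrile the ranking comes out the same in 289, opposite in none, too close to call in 14; that count includes this pair.

On a further pair from this class, carry the difference in the gas phase over unchanged; eight times out of ten the difference in the conductor-like model of acetonitrile lies within 1.1 kcal/mol of that; the ranking is kept in 289 of 303 ranked pairs; one reaction energy alone shifts by 1.0 kcal/mol in the median, more than the 0.6 kcal/mol of a difference but short of double; the counts compare one setting with the other and give no verdict on the continuum model.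

Held against that rule, this pair's difference changes by 0.7 kcal/mol, within the rule's 1.1 kcal/mol; the pentafluorophenyl member lies lower in the gas phase, while in the conductor-like model of acetonitrile no lower member can be named.

How often such an estimate holds was counted on some computed cases of the class; for further cases it may hold less often.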